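`c1cc([S@@:3]([S:9][CH3:8])=[O:6])ccn1`

Start with the bonds to make and break, H8-O6, H8-C8 and S9-S3, and read them off the reaction as drawn: `c1cc([S@@:3]([S:9][CH3:8])=[O:6])ccn1>>[CH2:8]=[S:9].c1cc([S:3][OH:6])ccn1`. The step drawn here, read from left to right, is a syn elimination of a thiosulfinate over five centres, giving a thiocarbonyl compound and a sulfenic acid.

What do you have on the left? One molecule, `c1cc([S@@:3]([S:9][CH3:8])=[O:6])ccn1`. Its ring is a pyridine, and the ring carbon opposite the nitrogen carries S3. S3 is drawn as a stereocentre with three partners: that ring carbon, O6 by a double bond, and S9 by a single bond. S9 in turn carries C8, a methyl carbon, and H8 is one of its three hydrogens. And on the right? Two molecules. One is the thiocarbonyl compound `[CH2:8]=[S:9]`, with two hydrogens on C8. The other is the sulfenic acid `c1cc([S:3][OH:6])ccn1`, in which S3 has the pyridine ring and O6 as its partners, and O6 carries the former H8. Which bond is new? H8-O6 forms, as H8 passes from C8 to O6. Which bonds are gone? H8-C8 breaks, and S9-S3 breaks. What happens between C8 and S9? C8-S9 rises to a double bond. And O6, double-bonded to S3 on the left, has a single bond to S3 on the right.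

A reaction energy is the difference between the separate, relaxed molecules of the two sides; the comparison is of electronic energies in the gas phase; one set of geometries, optimised at B3LYP-D3(BJ)/def2-SVP, serves both levels. This step's reaction energy is 18.7 kcal/mol at B3LYP-D3(BJ)/def2-SVP and 27.0 kcal/mol at B3LYP-D3(BJ)/def2-TZVP: the reaction energy shifts by +8.3 kcal/mol. Among the 96 steps counted for this class, shifts run from +5.5 kcal/mol to +8.2 kcal/mol in eight cases of ten, with a median of +7.0 kcal/mol; this step is among those counted and lies over that span. For a further step in this class, the reaction energy at B3LYP-D3(BJ)/def2-TZVP is estimated as the one at B3LYP-D3(BJ)/def2-SVP plus 7.0 kcal/mol; 1.5 kcal/mol is the margin, that span's farthest reach from its median; what the margin covers is the shift's spread among the counted steps, not the error of either level. This step by the rule: 18.7 kcal/mol plus 7.0 kcal/mol comes to 25.7 kcal/mol; the value computed at B3LYP-D3(BJ)/def2-TZVP is 27.0 kcal/mol, a gap of 1.3 kcal/mol, inside the margin; without the median shift the two values lie 8.3 kcal/mol apart; since the margin is the span's longer side, a step beyond the end nearer the median can still lie inside it.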